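`C[C@H:5]1[C:3](=[O:7])[CH2:1][CH:9]=[C:2]1Br`

C5-C3 and C1-C3 are the two bonds that break here, and they share one atom, C3, the carbonyl carbon of `C[C@H:5]1[C:3](=[O:7])[CH2:1][CH:9]=[C:2]1Br`. This molecule has a five-membered ring. Its ring carbons carry a methyl group on C5, a bromine on C2 and a carbonyl oxygen, O7, on C3, while C1 is a methylene carbon and C9 is joined to C2 by the drawn double bond. C5 is a stereocentre in the drawn reactant, and that centre is lost in the alkene. Cutting both bonds to C3 releases C3 and O7 as carbon monoxide, `[C-]#[O+]`, and the remaining four ring carbons stay joined as an open chain, C5, C2, C9, C1 in that order. C5-C2 rises to a double bond, C9-C1 rises to a double bond, C3-O7 rises to a triple bond, and C2-C9 drops to a single bond. In the open chain C1 is the methylene end, C5 holds the methyl group and C2 holds the bromine, the same groups on the same atoms as in the ring. No hydrogen moves: C1 keeps two, C5 and C9 keep one each. The whole change is `C[C@H:5]1[C:3](=[O:7])[CH2:1][CH:9]=[C:2]1Br>>C/[CH:5]=[C:2](/Br)[CH:9]=[CH2:1].[C-:3]#[O+:7]`.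

Every one of these bond changes is common to the two paths computed here. The fork lies in the name of the alkene at C5 and C2: the E-alkene path ends in `[CH2:1]=[CH:9]/[C:2](Br)=[CH:5]\C` and the Z-alkene path in `[CH2:1]=[CH:9]/[C:2](Br)=[CH:5]/C`, each beside the same carbon monoxide. Three things are open. How far have C5-C3 and C1-C3 stretched at each transition state? How high is each barrier? And which distance at the transition state differs between the two paths?

For the bonds in what comes next, the charges are IAO charges and the bond orders are of Wiberg's kind, in the IAO basis, at B3LYP-D3(BJ)/def2-SVP. Take the E-alkene path to its saddle point. Which of the two bonds to C3 is the shorter there? C5-C3 at the E-alkene transition state, 2.09 Å, is shorter than C1-C3, 2.20 Å. Now the Z-alkene path, with the same question put to its saddle point. Here the calculation has it that C5-C3 at the Z-alkene transition state, 2.12 Å, and C1-C3, 2.12 Å, are about the same. In terms of progress, C5-C3 and C1-C3 are about equally far along at the Z-alkene transition state. Where each structure stands along its own path is a question for both at once: the transition state is central in both paths.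

Energies are the next matter. What follows is electronic energy at ωB97M-V/def2-TZVP on geometries from B3LYP-D3(BJ)/def2-SVP in the gas phase wherever nothing else is named, with each barrier counted from the reactant at its lowest located minimum. Start with the end points, which the drawn structures define. One branch of the fork has a reaction energy on the E-alkene path of 25.0 kcal/mol in electronic energy between the separate, relaxed molecules of the two sides at ωB97M-V/def2-TZVP//B3LYP-D3(BJ)/def2-SVP in the gas phase. The other has a reaction energy on the Z-alkene path of 23.2 kcal/mol in electronic energy between the separate, relaxed molecules of the two sides at ωB97M-V/def2-TZVP//B3LYP-D3(BJ)/def2-SVP in the gas phase. Next come the saddle points themselves. How high does each stand? In the calculation, going from the E-alkene path to the Z-alkene path lowers the barrier in electronic energy above the reactant at its lowest located minimum at ωB97M-V/def2-TZVP//B3LYP-D3(BJ)/def2-SVP in the gas phase by 4.9 kcal/mol, from 59.4 kcal/mol to 54.5 kcal/mol. The Z-alkene path is favoured over the E-alkene path, of the paths computed. A second comparison comes with it: the barrier in electronic energy above the reactant at its lowest located minimum at B3LYP-D3(BJ)/def2-SVP in the gas phase on the E-alkene path, 56.6 kcal/mol, is higher than that on the Z-alkene path, 51.8 kcal/mol.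

With the barriers in place, the open question concerns the structures of the two saddle points. Three atoms carry the breaking bonds, C5, C1 and C3, and their charges are one place to look. In the calculation, the two paths are about the same in the charge on C5, the charge on C1 and the charge on C3, all at the transition state. The distances are the other place. The next bond to ask about is C1-C3. C1-C3 at the Z-alkene transition state, 2.12 Å, is shorter than that bond at the E-alkene transition state, 2.20 Å. Does the barrier go along with the C1-C3 distance at the transition state? In this pair the lower barrier in electronic energy above the reactant at its lowest located minimum at ωB97M-V/def2-TZVP//B3LYP-D3(BJ)/def2-SVP in the gas phase goes with the shorter C1-C3 distance at the transition state.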